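`C/[CH:3]=[CH:2]/[CH:6]=[CH2:9].N#CCOC(=O)[CH:8]=[CH2:7]`

Across five dienes that differ only in the group on C3, how far apart do the barriers to ring closure lie?

Let us draw the methyl member on the board: `C/[CH:3]=[CH:2]/[CH:6]=[CH2:9].N#CCOC(=O)[CH:8]=[CH2:7]>>C[C@H:3]1[CH:2]=[CH:6][CH2:9][C@@H:8](C(=O)OCC#N)[CH2:7]1`. The diene is `[CH2:9]=[CH:6]/[CH:2]=[CH:3]/C`, its partner is `[CH2:7]=[CH:8]C(=O)OCC#N`, and the product is `C[C@H:3]1[CH:2]=[CH:6][CH2:9][C@@H:8](C(=O)OCC#N)[CH2:7]1`. We walk along the diene chain as C3, C2, C6 and C9, and we call the two carbons of the partner's double bond C8 and C7. Two new bonds form, C9-C8 and C3-C7, and the reacting atoms make a ring of six atoms. C2-C3, C9-C6 and C8-C7 each drop to a single bond, and C6-C2 rises to a double bond. The same labels and the same bond changes serve all five members, so one drawing does for the whole row.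

What differs from member to member? Beside the methyl diene we set `C=C/C=C/Cl` for the chloro member, `C=C/C=C/Br` for the bromo member, `C=C/C=C/[N+](=O)[O-]` for the nitro member and `C=C/C=C/F` for the fluoro member. The partner with its ester group stays the same throughout.

Where does the varied group stand relative to the reacting atoms? It stands directly on one of them: C3 is the diene end that takes up the new bond C3-C7. The ester group stands on C8, the partner's carbon that takes up the new bond C9-C8. C9 and C7 are methylene ends, so each new bond joins a methylene end to a carbon that bears a group. C2 and C6, the inner carbons of the diene, carry no group. In the product, C3 and C8 are both bonded to C7. The cyano group of the partner is attached to the ester oxygen through one methylene carbon.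

We can sort the five by the atom that C3 holds. Chloro, bromo and fluoro each place a halogen there. Methyl places a carbon there. Nitro places a nitrogen with a formal positive charge, and one of its oxygens has a formal negative charge. Do the three halogen members stay side by side once energies come in?

We now agree on a convention for energies: what follows is electronic energy at ωB97M-V/def2-TZVP on geometries from B3LYP-D3(BJ)/def2-SVP in the gas phase wherever nothing else is named, with each barrier counted from the separated molecules. The calculation lines the five up in rising order of the barrier in electronic energy above the separated molecules at ωB97M-V/def2-TZVP//B3LYP-D3(BJ)/def2-SVP in the gas phase: the nitro member, 14.1 kcal/mol, and the fluoro member, 14.6 kcal/mol, and the methyl member, 14.6 kcal/mol, and the bromo member, 14.8 kcal/mol, and the chloro member, 14.9 kcal/mol, about the same. These barriers span a range of 0.8 kcal/mol between the lowest and the highest value of the barrier in electronic energy above the separated molecules at ωB97M-V/def2-TZVP//B3LYP-D3(BJ)/def2-SVP in the gas phase in the series.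

Which other quantity changes from member to member? Let us take one at a time, and begin with the energy of the whole step. We write down a reaction energy of -45.8 kcal/mol in electronic energy between the separate, relaxed molecules of the two sides at ωB97M-V/def2-TZVP//B3LYP-D3(BJ)/def2-SVP in the gas phase for the methyl member. Next on the board goes a reaction energy of -48.4 kcal/mol in electronic energy between the separate, relaxed molecules of the two sides at ωB97M-V/def2-TZVP//B3LYP-D3(BJ)/def2-SVP in the gas phase for the chloro member. Then comes a reaction energy of -49.3 kcal/mol in electronic energy between the separate, relaxed molecules of the two sides at ωB97M-V/def2-TZVP//B3LYP-D3(BJ)/def2-SVP in the gas phase for the bromo member. Beneath it we put a reaction energy of -47.2 kcal/mol in electronic energy between the separate, relaxed molecules of the two sides at ωB97M-V/def2-TZVP//B3LYP-D3(BJ)/def2-SVP in the gas phase for the nitro member. We also add a reaction energy of -47.9 kcal/mol in electronic energy between the separate, relaxed molecules of the two sides at ωB97M-V/def2-TZVP//B3LYP-D3(BJ)/def2-SVP in the gas phase for the fluoro member.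

Now we turn to the saddle point itself, and we need a second convention for it: by bond order is meant the Wiberg bond order in the IAO basis, by charge the IAO charge, at B3LYP-D3(BJ)/def2-SVP. Where on the path does the saddle point stand? In the calculation, the transition state is early in all five members.

Which of the two new bonds has come further? C3-C7 at the transition state of the methyl member, 2.10 Å, is shorter than C9-C8, 2.42 Å, and at the transition state of the methyl member, C9-C8 is less advanced than C3-C7. We write beside it that C9-C8 at the transition state of the chloro member, 2.40 Å, is longer than C3-C7, 2.11 Å, and that C3-C7 at the transition state of the bromo member, 2.11 Å, is shorter than C9-C8, 2.40 Å. In the next row, C9-C8 at the transition state of the nitro member, 2.39 Å, is longer than C3-C7, 2.11 Å. C3-C7 at the transition state of the fluoro member, 2.09 Å, is shorter than C9-C8, 2.44 Å, and at the transition state of the fluoro member, C9-C8 is less advanced than C3-C7.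

One atom remains to look at: C3, the carbon whose group we have been changing. What charge does it carry at the saddle point in each member? The optimised structures place the members in rising order of the charge on C3 at the transition state: the bromo member, -0.17 e; the chloro member, -0.12 e; the methyl member, -0.09 e, and the nitro member, -0.08 e, about the same; the fluoro member, 0.18 e.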